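`O=c1o[cH:8][cH:9][cH:1][cH:7]1.CN(C)C(=O)[CH:6]=[CH2:3]>>CN(C)C(=O)[C@H:6]1[C@H:8]2OC(=O)[C@H:7]([CH:1]=[CH:9]2)[CH2:3]1`

`O=c1o[cH:8][cH:9][cH:1][cH:7]1.C1CC1[CH:6]=[CH2:3]>>O=C1O[C@H:8]2[CH:9]=[CH:1][C@@H:7]1[CH2:3][C@H:6]2C1CC1`

Each of the two reactions drawn here, read from left to right, is a Diels-Alder reaction of a 2-pyrone with an alkene.

One group is changed between the two structures: the substituent on C6 of the alkene. In the dimethylcarbamoyl member, C6 carries a carbonyl carbon bearing a dimethylamino group, and the alkene is the dimethylamide of acrylic acid. In the cyclopropyl member, C6 carries a three-membered carbon ring, and the alkene is vinylcyclopropane. The other partner is the same pyrone in both members. It is a six-membered ring of five carbons and one oxygen, with a carbonyl group beside the ring oxygen. Its diene runs C8, C9, C1, C7: C8 is bonded to the ring oxygen and C7 to the carbonyl carbon. The other alkene carbon, C3, is a methylene end. In both members, two bonds form, C7-C3 and C8-C6, and no bond breaks. C9-C8, C7-C1 and C3-C6 each drop to a single bond, and C1-C9 rises to a double bond. The changed group sits directly on C6, an atom that gains a bond. Each product is a bicyclic lactone with bridgeheads C7 and C8, joined by three two-atom bridges: C1 and C9, C3 and C6, and the carbonyl carbon with the ring oxygen.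

At 1.0 kcal/mol or less a gap counts as too close to call; the two barriers have the same kind of zero: the separated molecules; no structure is optimised anew for the other kind of energy: geometries and harmonic frequencies are those of B3LYP-D3(BJ)/def2-SVP; every barrier below is computed at B3LYP-D3(BJ)/def2-SVP in the gas phase; 298.15 K and 1 atm, ideal gas, are the conditions of the free energies; two freely moving molecules have become one body at the saddle point, which trades translation and rotation for vibration, and the free energy counts this trade where the electronic energy does not.

The dimethylcarbamoyl member comes to a barrier of 14.3 kcal/mol in electronic energy, the cyclopropyl member to one of 17.6 kcal/mol; the dimethylcarbamoyl member's is the lower by 3.3 kcal/mol.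

In free energy one finds a barrier of 30.0 kcal/mol for the dimethylcarbamoyl member and of 32.3 kcal/mol for the cyclopropyl member; the dimethylcarbamoyl member's is the lower by 2.3 kcal/mol.

From electronic energy to free energy the dimethylcarbamoyl member's barrier moves by +15.7 kcal/mol and the cyclopropyl member's by +14.7 kcal/mol; the cyclopropyl member's barrier less the dimethylcarbamoyl member's makes a gap of +3.3 kcal/mol before the change and of +2.3 kcal/mol after, a move of 1.0 kcal/mol.

Taking the counted pairs of the class together, 183 pairs of 132 reactions, the same change of the kind of energy moves a barrier by 15.0 kcal/mol in the median and a pair's gap by 0.4 kcal/mol, sizes without sign; eight of ten gaps move by 0.7 kcal/mol or less; the order that is called in electronic energy, in 132 pairs, stands in free energy in 119, is turned round in 1 and is too close to call in 12; the count takes in this pair too.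

Where a further pair of the class comes in, the gap in electronic energy carries over to free energy as it is, within 0.7 kcal/mol in eight cases of ten; the barriers themselves move at least twice as far: 15.0 kcal/mol in the median against 0.4 kcal/mol; how true the harmonic treatment is lies outside these numbers.

This pair's gap moves by 1.0 kcal/mol, beyond the allowance of 0.7 kcal/mol; the pair's order holds: the dimethylcarbamoyl member has the lower barrier in electronic energy and in free energy.

How often such an estimate holds was counted on some computed cases of the class; for further cases it may hold less often.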